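The bonds to be made and broken are read off the labels in `CC[C:8]#[N+:7][O-:3].C1[CH:9]=[CH:5]1>>CC[C:8]1=[N:7][O:3][C@H:5]2C[C@@H:9]12`: C8-C9 and O3-C5 are new on the product side. The step drawn here, read from left to right, is a 1,3-dipolar cycloaddition of a nitrile oxide to an alkene. The first reactant is propanenitrile oxide, with an ethyl group on C8, a triple bond from C8 to N7, and O3 on N7; N7 bears a formal plus charge and O3 a formal minus charge. The second is cyclopropene, a three-membered carbon ring in which C9 and C5 share the double bond, each with one hydrogen, and a methylene carbon closes the ring. The product is one bicyclic molecule with no formal charges. In it, a five-membered ring of C8, N7, O3, C5 and C9 shares the C9-C5 edge with the three-membered ring. No drawn bond breaks outright: C8-N7 drops to a double bond, and C9-C5 drops to a single bond. The two levels differ in how the energy is computed, not in the structures: the geometries are those of B3LYP-D3(BJ)/def2-SVP; electronic energies in the gas phase are used throughout; by reaction energy is meant the difference between the separate, relaxed molecules of the two sides. For this step the calculation gives a reaction energy of -68.7 kcal/mol at B3LYP-D3(BJ)/def2-SVP and of -64.5 kcal/mol at B3LYP-D3(BJ)/def2-TZVP, a shift of +4.2 kcal/mol. Over 1,539 counted steps of this class, the shift has a median of +4.4 kcal/mol, eight of ten from +3.3 kcal/mol to +5.6 kcal/mol; among those counted, this step lies inside that span. On a further step of the class, add 4.4 kcal/mol to its reaction energy at B3LYP-D3(BJ)/def2-SVP to estimate the one at B3LYP-D3(BJ)/def2-TZVP, with a margin of 1.2 kcal/mol (how far that span reaches from its median); it is the shift's spread that the margin measures: how near either level comes to the true value is another matter. Applied to this step, the rule turns -68.7 kcal/mol into -64.3 kcal/mol (plus 4.4 kcal/mol), where B3LYP-D3(BJ)/def2-TZVP gives -64.5 kcal/mol, a gap of 0.2 kcal/mol, inside the margin. This step's reaction energy is better taken from ωB97M-V/def2-TZVP, which on the same geometries gives -74.6 kcal/mol.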